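I have the step in front of me: `FC(F)(F)[C:3]#[N+:1][N-:9]c1ccccc1.C1CC1[C:6]#[CH:4]>>FC(F)(F)[c:3]1[n:1][n:9](-c2ccccc2)[cH:4][c:6]1C1CC1`. On seeing these structures, the forecaster thought of one step closing one ring. As drawn, from left to right, this step is a 1,3-dipolar cycloaddition of a nitrile imine to an alkyne. Partner A is `FC(F)(F)[C:3]#[N+:1][N-:9]c1ccccc1`, which bears N1, C3 and N9, and partner B is `[CH:4]#[C:6]C1CC1`, which bears C4 and C6.

I read the drawing atom by atom. C3 carries the trifluoromethyl group. N9 carries the phenyl ring. C6 carries the cyclopropyl ring. C4 is the terminal carbon and keeps its hydrogen. N1 stands between C3 and N9. Two bonds must form: C3-C6 and N9-C4. The new ring holds C3, N1, N9, C4 and C6, five atoms in all.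

Now I follow the forecaster's reasoning, one step at a time. The forecaster reasoned that the trifluoromethyl group would pull electron density out of partner A and would lower its empty orbital. Partner A should then be the electrophilic partner. The cyclopropyl group should act as a mild donor to the triple bond of partner B. The forecaster concluded that the filled orbital of partner B should feed the empty orbital of partner A. The forecaster judged the carbon end of partner A to be the more reactive end. It expected C3-C6 to be the more developed forming bond at the saddle point and N9-C4 to trail it. The forecaster assumed that joining C6 to C3 would cost some energy. It argued that activation of partner A should still keep the climb in check. The forecaster reasoned that a strongly exothermic ring closure should give a saddle point that resembles the reactants. It pictured long forming bonds and an early transition state. It guessed one figure for the barrier and one length for each forming bond.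

I turn to the calculation and take one question at a time. The saddle point comes first. The calculation finds it with a single imaginary frequency of 316i cm-1.

How high is it? Unless something else is named, barriers are counted from the complex of the two partners and given in electronic energy, in the gas phase, at ωB97M-V/def2-TZVP//B3LYP-D3(BJ)/def2-SVP. The calculation gives a 12.6 kcal/mol barrier in electronic energy above the complex of the two partners at ωB97M-V/def2-TZVP//B3LYP-D3(BJ)/def2-SVP in the gas phase. The blind forecast of 12.0 kcal/mol for the barrier in electronic energy above the complex of the two partners at ωB97M-V/def2-TZVP//B3LYP-D3(BJ)/def2-SVP in the gas phase was 0.6 kcal/mol too low, which counts as a hit. The step as a whole comes to a -110.3 kcal/mol reaction energy in electronic energy between the minima at the two ends of the path at ωB97M-V/def2-TZVP//B3LYP-D3(BJ)/def2-SVP in the gas phase.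

How long are the forming bonds? The optimised structure has C3-C6 at 2.30 Å at the transition state. The forecast of 2.25 Å for C3-C6 was 0.05 Å too short, which counts as a hit. The second forming bond stands in that structure with N9-C4 at 2.47 Å. The forecast of 2.40 Å for N9-C4 was 0.07 Å too short, which counts as a hit. The path ends with C3-C6 at 1.43 Å at the product end of the path and N9-C4 at 1.37 Å.

Now I need the electrons as well as the distances. By bond order is meant the Wiberg bond order in the IAO basis, by charge the IAO charge, at B3LYP-D3(BJ)/def2-SVP. The saddle point carries a bond order of 0.23 for C3-C6 at the transition state and a bond order of 0.17 for N9-C4. The bonds of the partners stand there with a bond order of 1.47 for N1-N9, a bond order of 2.02 for C3-N1 and a bond order of 2.61 for C6-C4.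

How far have the new bonds come? C3-C6 has covered 18% of the way to its product bond order, and N9-C4 has covered 14% of the way to its product bond order. On average the two forming bonds stand at 16% of their change in bond order. On the position of the saddle point along the path, the blind forecast that the transition state would be early holds: the transition state is early.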